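Which bonds change in the step `c1cc([C@H:6]([CH3:9])[O:3][CH:2]=[O:4])co1>>c1cc([CH:6]=[CH2:9])co1.[O:3]=[CH:2][OH:4]`, and where does this step stand in its class? The step drawn here, read from left to right, is an ester pyrolysis (syn elimination of an acid from a carboxylic or carbonic ester). H9-O4 has to be made, and H9-C9 and C6-O3 have to be broken: H9 passes from C9 to O4, and O3 leaves C6. The left side holds one molecule, `[CH3:9][C@H:6]([O:3][CH:2]=[O:4])c1ccoc1`, a formate ester. Its ester oxygen O3 is bonded to C6, and its carbonyl oxygen is O4. The right side holds two molecules: `[CH2:9]=[CH:6]c1ccoc1`, a furan that bears a vinyl group, and `[O:3]=[CH:2][OH:4]`, formic acid. The reacting atoms H9, C9, C6, O3, C2 and O4 form a ring of six atoms. C9-C6 rises to a double bond, which is the vinyl group of the product. O3-C2 rises to a double bond, and C2-O4 drops to a single bond, giving the acid its hydroxyl group at O4. As drawn, C6 is a stereocentre in the ester, bearing a hydrogen, the methyl carbon C9, O3 and a furan ring carbon that is not adjacent to the ring oxygen. C9 has three hydrogens on the left and two on the right. C2 bears one hydrogen.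

The geometries come from B3LYP-D3(BJ)/def2-SVP and stay the same at both levels; the energies are electronic, in the gas phase; each reaction energy is taken between the separate, relaxed molecules of the two sides. For this step the calculation gives a reaction energy of 14.7 kcal/mol at B3LYP/def2-SVP and of 18.9 kcal/mol at B3LYP-D3(BJ)/def2-SVP, a shift of +4.2 kcal/mol. Among the 220 steps counted for this class, the median shift is +4.8 kcal/mol, with eight of ten between +3.9 kcal/mol and +6.5 kcal/mol; this step is among those counted and lies inside that span. For a further step in this class, the reaction energy at B3LYP-D3(BJ)/def2-SVP is estimated as the one at B3LYP/def2-SVP plus 4.8 kcal/mol, usually to within 1.7 kcal/mol, as far as that span reaches from the median; the margin is on the shift between the two levels alone, not on how accurate either level is. This step by the rule: 14.7 kcal/mol plus 4.8 kcal/mol comes to 19.5 kcal/mol; the calculation at B3LYP-D3(BJ)/def2-SVP has 18.9 kcal/mol; the difference, 0.6 kcal/mol, is inside the margin.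

How often such an estimate holds was counted on some computed cases of the class; for further cases it may hold less often.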